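Look first at what hangs on the ring in this molecule: `c1cc(N[CH2:9][C@H:5]2[N:4]([C:6]([c:3]3c(c(F)ccc3)OC)=O)[CH2:1][C@H:8]([CH2:10][CH2:2]2)[CH3:7])ncc1Br` N4 carries the carbonyl carbon C6, which leads to a benzene ring bearing methoxy and fluorine. C8 carries the methyl C7, and C5 carries C9, a methylene that leads through an amine nitrogen to a bromopyridine. The moving part is C1-C8-C10-C2-C5-N4. What is the step? The step is a piperidine ring moving out of its chair. How do the two ring substituents stand? In the chair, C7 on C8 is equatorial and C9 on C5 is axial. The neural network potential OrbMol v2 yielded the geometries and energies. The path starts from this chair, which need not be the lower one.

The forecaster, seeing only the drawing and the motion, began at the amide: N4 was nearly flat, its bond to C6 had partial double-bond character, and that flattening left the ring a little easier to distort than cyclohexane. The same amide plane accounted for C9 sitting axial, for an equatorial group on C5 would clash with it, and the start was therefore taken for a well-chosen, low-lying chair. Leaving that chair meant eclipsing along the carbon-only stretch, C8-C10 and C10-C2, so the forecaster pictured a barrier like ordinary ring inversion, trimmed somewhat by the distortion the flattened nitrogen had already paid for. The methyl C7 was thought to cost little at first and then turn flagpole-like or partly eclipsed, adding a small charge at the barrier and at the end. The side chain on C5 was credited with some relief from lost diaxial contacts, though it still had to stay roughly perpendicular to the amide plane, which kept the twist form from releasing all its strain. Any contact between the aminopyridine hydrogen and the amide oxygen was expected to survive the twist with some strain, the aryl ring on C6 merely rotating a little. The twist-boat was accordingly placed above the start, yet below the usual cyclohexane gap.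

Now turn to the calculation. The ring sets out as a chair and finishes as a twist-boat. How far does the ring pucker? The ring's puckering amplitude is 0.54 Å in the chair, 0.56 Å at the top of the barrier and 0.77 Å in the twist-boat. The potential was fitted to ωB97M-V/def2-TZVPD. And the amide nitrogen? The total of the bond angles around N4 moves from about 360° through 359° at the top of the barrier to about 360°. What about the amide bond? At the top of the barrier the departure from flat about C6-N4 comes to about 5°. Where do you read the energy? Barriers count from the first minimum, in gas-phase electronic energy. The path climbs over a barrier of 8.0 kcal/mol. The path was followed from one starting conformer. The guess for the barrier, 9.5 kcal/mol, was 1.5 kcal/mol too high. The same summit also sets 6.0 kcal/mol for the reverse step. Counted from the start, the final form is 2.0 kcal/mol higher. The guess of 4.0 kcal/mol for the end minus the start ended up 2.0 kcal/mol too high. This is the first leg of a ring inversion; the way on to the other chair was not computed.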